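Note to self, the groups at the reacting atoms in `C/[N:9]=[N+:8](\C)[N-:3]C(=O)C(F)(F)F.C[Se][CH:1]=[CH2:5]>>C[Se][C@@H:1]1[N:9](C)[N:8](C)[N:3](C(=O)C(F)(F)F)[CH2:5]1`: a methyl group on N9, a methyl group on N8, a trifluoroacetyl group on N3, a methylselanyl group on C1, and two plain hydrogens on C5. As drawn, from left to right, this step is a 1,3-dipolar cycloaddition of an azimine to an alkene.

The azimine is `C/[N:9]=[N+:8](\C)[N-:3]C(=O)C(F)(F)F`, an open chain of three nitrogens. N9 has a double bond to N8, and N8 carries the formal plus charge. N3, at the other end of the chain, carries the formal minus charge and is bonded to the carbonyl carbon of the trifluoroacetyl group. The alkene is `[CH2:5]=[CH:1][Se]C`, with C1 and C5 joined by the double bond. Selenium sits directly on C1, which has one hydrogen, and the second bond from selenium goes to a methyl group. C5 is the methylene end.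

Two bonds form, N9-C1 and N3-C5. Each end of the nitrogen chain therefore joins a different alkene carbon: the methyl-bearing end N9 goes to the selenium-bearing carbon, and the acyl-bearing end N3 goes to the methylene end. N9-N8 drops to a single bond, and C1-C5 drops to a single bond. N8-N3 is drawn single on both sides of the arrow.

The product `C[Se][C@H:1]1[CH2:5][N:3](C(=O)C(F)(F)F)[N:8](C)[N:9]1C` is a neutral, saturated five-membered ring of C1, N9, N8, N3 and C5, with its three nitrogens in a row and both formal charges gone. C1 now bears the methylselanyl group and one hydrogen, and it is drawn as a stereocentre with a defined configuration. C5 is a ring methylene. N9 and N8 each bear a methyl group, and N3 bears the trifluoroacetyl group.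

The geometries come from B3LYP-D3(BJ)/def2-SVP; the barriers, electronic energies in the gas phase, count from the separated molecules. 3.0 kcal/mol at B3LYP-D3(BJ)/def2-SVP, 10.2 kcal/mol at B3LYP-D3(BJ)/def2-TZVP: this step's barrier moves by +7.2 kcal/mol between the two. Among the 154 steps of its class computed alike the median move is +6.4 kcal/mol; between +4.5 kcal/mol and +7.8 kcal/mol lie eight of ten: this step lies inside that span. In eight of ten or more of these steps the class's median, added to the barrier at B3LYP-D3(BJ)/def2-SVP, gave the barrier at B3LYP-D3(BJ)/def2-TZVP to within 1.9 kcal/mol: on a next step of the class computed alike allow for that much. On this step itself 3.0 kcal/mol with the median added gives 9.4 kcal/mol, 0.8 kcal/mol from the 10.2 kcal/mol at B3LYP-D3(BJ)/def2-TZVP: within that allowance.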